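`C[C:6](C)=[CH:9][N+](=O)[O-].Clc1ccc([C:4](=[O:7])[O:5][OH:10])cc1`

One group differs, and it sits on C4: 4-chlorophenyl in `O=C(OO)c1ccc(Cl)cc1`, methyl in `CC(=O)OO`. Both partners meet `CC(C)=C[N+](=O)[O-]`. I write out the first case in full: `C[C:6](C)=[CH:9][N+](=O)[O-].Clc1ccc([C:4](=[O:7])[O:5][OH:10])cc1>>C[C:6]1(C)[C@H:9]([N+](=O)[O-])[O:10]1.Clc1ccc([C:4]([OH:7])=[O:5])cc1`. I read the bonds off the drawing. C6-O10 forms. C9-O10 forms. H10-O7 forms. O10-H10 breaks. O10-O5 breaks. C4 is an end of none of these bonds. C4 is bonded to O5 and to O7. So the change sits next to atoms that react, and the group itself touches none of them.

Two things are open. How high is each barrier? And does the change reach the bonds around O10?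

I take the energy first. Unless the sentence names something else, read every energy as electronic energy at ωB97M-V/def2-TZVP on geometries from B3LYP-D3(BJ)/def2-SVP in the gas phase and every barrier as measured from the separated molecules. From the 4-chlorophenyl member to the methyl member the barrier in electronic energy above the separated molecules at ωB97M-V/def2-TZVP//B3LYP-D3(BJ)/def2-SVP in the gas phase goes up by 1.8 kcal/mol, from 25.8 kcal/mol to 27.6 kcal/mol.

Now the transition states, one bond at a time. The bond orders are of Wiberg's kind, in the IAO basis, at B3LYP-D3(BJ)/def2-SVP. I start at O7, a direct neighbour of C4. How far has H10-O7 come? H10-O7 has made 25% of its change in bond order at the transition state of the 4-chlorophenyl member, and H10-O7 has made 20% of its change in bond order at the transition state of the methyl member.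

O5 is the other neighbour of C4. Where does O10-O5 stand against H10-O7? O10-O5 is further along than H10-O7 at the transition state of the 4-chlorophenyl member. At the transition state of the methyl member, O10-O5 is further along than H10-O7.

Next I look at H10, caught between two oxygens. O10-H10 at the transition state of the 4-chlorophenyl member, 1.03 Å, is shorter than H10-O7, 1.53 Å. O10-H10 at the transition state of the methyl member, 1.03 Å, is shorter than H10-O7, 1.52 Å.

That leaves the two new bonds to O10, on the carbons of the other molecule. I compare them within each member. C6-O10 at the transition state of the 4-chlorophenyl member, 2.02 Å, and C9-O10, 2.02 Å, are about the same. C9-O10 at the transition state of the methyl member, 2.04 Å, is longer than C6-O10, 1.96 Å. How long is C6-O10 in each member? C6-O10 at the transition state of the methyl member, 1.96 Å, is shorter than that bond at the transition state of the 4-chlorophenyl member, 2.02 Å.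

What about everything else at the saddle point? The two members are about the same in the C9-O10 distance, the H10-O7 distance, the O10-H10 distance, the O10-O5 distance, the share of its change in bond order that C6-O10 has made, the share of its change in bond order that C9-O10 has made, the share of its change in bond order that O10-H10 has made and the share of its change in bond order that O10-O5 has made, all at the transition state. I note its place on the path too: the transition state is early in both members.

Where does the step end? One side of the pair comes to a reaction energy of -52.6 kcal/mol in electronic energy between the separate, relaxed molecules of the two sides at ωB97M-V/def2-TZVP//B3LYP-D3(BJ)/def2-SVP in the gas phase for the 4-chlorophenyl member. Its partner comes to a reaction energy of -51.6 kcal/mol in electronic energy between the separate, relaxed molecules of the two sides at ωB97M-V/def2-TZVP//B3LYP-D3(BJ)/def2-SVP in the gas phase for the methyl member.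

I check the barriers once more, with the functional behind the geometries. The calculation has a 14.7 kcal/mol barrier in electronic energy above the separated molecules at B3LYP-D3(BJ)/def2-SVP in the gas phase for the 4-chlorophenyl member. Beside it stands a 15.7 kcal/mol barrier in electronic energy above the separated molecules at B3LYP-D3(BJ)/def2-SVP in the gas phase for the methyl member.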